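What sits on the reacting atoms, read straight off the drawing: `O=C1CC[N+:7](=[CH2:9])[N-:2]1.C[C:6]#[C:3]c1cccc(Cl)c1>>C[C:6]1=[C:3](c2cccc(Cl)c2)[CH2:9][N:7]2CCC(=O)[N:2]21`. C9 is an unsubstituted methylene end, double-bonded to N7. N7 carries the formal plus charge and is bonded directly to N2, which carries the formal minus charge. Next to N2 stands the ring carbonyl group, and two ring methylene groups link that carbonyl carbon back to N7. On the alkyne, C6 bears a methyl group and C3 bears the chlorophenyl ring, with the chlorine meta to the alkyne. The starting ring is five-membered, and the drawn product holds two five-membered rings that share the nitrogen-nitrogen bond.

Comparing the two sides: C9-C3 forms and N2-C6 forms, two new bonds, one from each end of the alkyne. The drawing pairs the aryl-bearing C3 with C9 and the methyl-bearing C6 with N2. C9-N7 drops to a single bond, and C3-C6 goes from a triple to a double bond as drawn. N7 and N2 carry no formal charge in the drawn product.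

As drawn, from left to right, this step is a 1,3-dipolar cycloaddition of an azomethine imine to an alkyne.

Two conventions for everything below. For bonds, by bond order is meant the Wiberg bond order in the IAO basis, by charge the IAO charge. For energies, unless the sentence names something else, read every energy as electronic energy at B3LYP-D3(BJ)/def2-SVP in the gas phase and every barrier as measured from the complex of the two partners.

Along the path, keep an eye on the gap between C9 and C3 and the gap between N2 and C6, the pairs that end up bonded. 26% of the way along the stretch of the path in which the bonds change, the electronic energy at B3LYP-D3(BJ)/def2-SVP in the gas phase lies 16.2 kcal/mol above the complex of the two partners; C9-C3 measures 2.34 Å (bond order 0.19), N2-C6 measures 2.37 Å (0.17).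

Where does the transition state lie? The transition state is reached at 37% of the stretch of the path in which the bonds change.

How high does the path stand at that point? The climb comes out as a 17.5 kcal/mol barrier at B3LYP-D3(BJ)/def2-SVP in the gas phase, in electronic energy, above the complex of the two partners. Beside it stands a 19.5 kcal/mol barrier at ωB97M-V/def2-TZVP//B3LYP-D3(BJ)/def2-SVP in the gas phase, in electronic energy, above the complex of the two partners.

What do C9-C3 and N2-C6 look like at that point? 37% of the way along the stretch of the path in which the bonds change, the electronic energy at B3LYP-D3(BJ)/def2-SVP in the gas phase lies 17.5 kcal/mol above the complex of the two partners; C9-C3 measures 2.17 Å (bond order 0.34), N2-C6 measures 2.26 Å (0.27).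

Is this transition state early or late, going by the two forming bonds? At the transition state the two forming bonds stand, on average, at 29% of their change in bond order; under 40% counts as early and over 60% as late, so it is early; the per cent of the stretch measures something else, the place on the way. Along the path the bonds change in one stage.

Now C9-C3 and N2-C6 once more, at the tail of the stretch. 96% of the way along the stretch of the path in which the bonds change, the electronic energy at B3LYP-D3(BJ)/def2-SVP in the gas phase lies 27.2 kcal/mol below the complex of the two partners; C9-C3 measures 1.54 Å (bond order 0.97), N2-C6 measures 1.49 Å (0.99). The path goes on beyond the point at 96% of that stretch: the energy there is still 21.0 kcal/mol above the minimum at the product end of the path. The whole step comes to a reaction energy of -48.2 kcal/mol at B3LYP-D3(BJ)/def2-SVP in the gas phase, in electronic energy, between the minima at the two ends of the path.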